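As drawn, a benzene ring carries two groups para to each other, a trifluoromethyl group and a carbonyl group whose carbon also bears an azide chain: `O=[C:8]([N:5]=[N+:6]=[N-:3])[c:9]1ccc(C(F)(F)F)cc1>>[N:3]#[N:6].O=[C:8]=[N:5][c:9]1ccc(C(F)(F)F)cc1`. As drawn, from left to right, this step is a Curtius rearrangement.

The reactant `[N-:3]=[N+:6]=[N:5][C:8](=O)[c:9]1ccc(C(F)(F)F)cc1` is an acyl azide. C9 is the ring carbon that bears the carbonyl group, and the two ring carbons beside it each carry a hydrogen. C8 is the carbonyl carbon: it holds oxygen by a double bond, and C9 and N5 by single bonds. N5 is the azide nitrogen on C8 and carries no hydrogen. N6 is the middle nitrogen of the chain, with a formal positive charge, and N3 is the end nitrogen, with a formal negative charge. The trifluoromethyl group stands on the ring carbon para to C9, and none of its bonds changes. The carbon-oxygen double bond at C8 also appears on both sides of the arrow.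

Five bonds change in the same step as drawn. Two of them break: C9-C8 breaks, which takes the ring off the carbonyl carbon, and N5-N6 breaks, which cuts the azide chain in two. One bond forms: the new bond C9-N5 joins the ring carbon to the azide nitrogen. The other two stay in place and change their order: C8-N5 rises to a double bond, and N6-N3 rises to a triple bond. C9 stays in the ring and keeps its two ring bonds.

Two molecules stand on the right of the arrow, the isocyanate `O=C=Nc1ccc(C(F)(F)F)cc1`, with the ring now on nitrogen, and the nitrogen molecule `N#N`, and neither carries a formal charge.

In this class one molecule passes through the saddle point; level, geometries and harmonic frequencies: B3LYP-D3(BJ)/def2-SVP; an ideal gas, 298.15 K, 1 atm; barriers count from the reactant at its lowest located minimum. Added here are the changes in zero-point energy and thermal enthalpy and the entropy term, which is minus the temperature times the change in entropy. The barrier goes from 41.1 kcal/mol in electronic energy to 35.7 kcal/mol in free energy: by -5.4 kcal/mol. One molecule keeps its translation and nearly all its rotation: the entropy term alone comes to -2.7 kcal/mol. 220 reactions of the class are counted: their median correction is -3.6 kcal/mol, and four of five run from -4.9 kcal/mol to -3.1 kcal/mol; here it lies under that range. For a further reaction of the class: its electronic barrier less 3.6 kcal/mol, margin 1.3 kcal/mol: enough in at least four of five counted reactions. For this reaction the median correction gives 37.5 kcal/mol, the computed barrier 35.7 kcal/mol: a gap of 1.8 kcal/mol, outside the margin. B3LYP-D3(BJ)/def2-SVP puts this step's electronic barrier too high: on the same geometries ωB97M-V/def2-TZVP gives 31.8 kcal/mol.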